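How high is the barrier of the step `[CH2:9]=[CH:1][CH:2]=[CH2:8].COC(=O)[C:4](SC)=[CH2:3]>>COC(=O)[C@:4]1(SC)[CH2:8][CH:2]=[CH:1][CH2:9][CH2:3]1`, and what does its transition state look like?

On seeing the two structures, the forecaster thought that the alkene would be a lukewarm partner. The step drawn here, read from left to right, is a Diels-Alder reaction. Partner A is `[CH2:9]=[CH:1][CH:2]=[CH2:8]`, which bears C1, C2, C8 and C9, and partner B is `[CH2:3]=[C:4](SC)C(=O)OC`, which bears C3 and C4. Two bonds form, C9-C3 and C8-C4, and they close a ring of six atoms. C1-C2 rises to a double bond, while C9-C1, C2-C8 and C3-C4 each drop to a single bond. The ester group and the methylthio group both stand on C4, and C3 is a bare methylene end.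

The ester group should draw electron density out of the double bond, and the methylthio group could both donate through its lone pair and accept through its sulfur. Push and pull would then partly cancel. The forecaster reasoned that C9-C3 should be the bond to run ahead, since the bare end should bear the larger orbital coefficient of the polarized alkene. C8-C4 was expected to trail, since C8 would have to approach past both groups on C4. The forecaster reasoned that the barrier would come from that compensated activation and from the entropy lost when two molecules become one. The forecaster concluded that the transition state would be early, with the forming bonds still long and partner A only mildly distorted.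

Now to the calculation, beginning with the geometry of the saddle point. The optimised structure has C9-C3 at 1.97 Å at the transition state. The forecast of 2.12 Å for C9-C3 came out 0.15 Å too long, which counts as a hit. The other new bond stands as C8-C4 at 2.96 Å. The forecast of 2.36 Å for C8-C4 came out 0.60 Å too short.

How far have the bonds come at this point? Bond orders are Wiberg bond orders in the IAO basis and charges are IAO charges, at B3LYP-D3(BJ)/def2-SVP. The two forming bonds carry a bond order of 0.51 for C9-C3 at the transition state and a bond order of 0.13 for C8-C4. Within partner A, the saddle point has a bond order of 1.29 for C1-C2, a bond order of 1.42 for C9-C1 and a bond order of 1.67 for C2-C8. Within partner B, the computed structure has a bond order of 1.39 for C3-C4. For the pair of new bonds, the calculation assigns a synchronicity of 0.40 at the transition state. C9-C3 stands at 50% of its change in bond order at the transition state, and C8-C4 stands at 12% of its change in bond order. On average the two forming bonds stand at 31% of their change in bond order. The blind forecast that the transition state would be early holds: the transition state is early. As to the sequence, along the path C9-C3 changes before C8-C4. The path has a single stage.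

Now the energies. What follows is free energy (low modes after Grimme, 1 M) at PBE0-D3(BJ)/def2-TZVP on geometries from B3LYP-D3(BJ)/def2-SVP in the gas phase, with each barrier counted from the separated molecules, wherever nothing else is named. What does it cost to bend the partners into this geometry? The electronic distortion energy of partner B at B3LYP-D3(BJ)/def2-SVP in the gas phase, 11.6 kcal/mol, is smaller than that of partner A, 14.3 kcal/mol. Set against that stands an electronic interaction energy of -17.6 kcal/mol between the two distorted partners at the transition state at B3LYP-D3(BJ)/def2-SVP in the gas phase. On the frontier orbitals, the gap from the HOMO of partner A to the LUMO of partner B at B3LYP-D3(BJ)/def2-SVP, 5.0 eV, and the gap from the HOMO of partner B to the LUMO of partner A at B3LYP-D3(BJ)/def2-SVP, 5.1 eV, are about the same. For the whole step, from the two partners to the ring, the calculation yields a -33.3 kcal/mol reaction energy in free energy (low modes after Grimme, 1 M) between the separate, relaxed molecules of the two sides at PBE0-D3(BJ)/def2-TZVP//B3LYP-D3(BJ)/def2-SVP in the gas phase. The climb in electronic terms comes to an 8.2 kcal/mol barrier in electronic energy above the separated molecules at B3LYP-D3(BJ)/def2-SVP in the gas phase. A check on the surroundings comes next: going from the gas phase to the SMD (solvation model based on density) continuum model of acetonitrile at B3LYP-D3(BJ)/def2-SVP, in electronic energy, moves the barrier, counted from the separated molecules, by 0.2 kcal/mol: the two values count as about the same. Level after level on the same structures (the saddle point and the minima on both sides, from B3LYP-D3(BJ)/def2-SVP), the barrier in free energy (low modes after Grimme, 1 M) above the separated molecules in the gas phase reads 21.4 kcal/mol at B3LYP-D3(BJ)/def2-SVP, 32.4 kcal/mol at B3LYP/6-31G(d), 19.4 kcal/mol at PBE0-D3(BJ)/def2-SVP, 30.1 kcal/mol at ωB97M-V/def2-TZVP and 22.2 kcal/mol at PBE0-D3(BJ)/def2-TZVP. The blind forecast of 24.0 kcal/mol for the barrier in free energy (low modes after Grimme, 1 M) above the separated molecules at PBE0-D3(BJ)/def2-TZVP//B3LYP-D3(BJ)/def2-SVP in the gas phase came out 1.8 kcal/mol too high, which counts as a hit. The transition state computed for this step is the exo one.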